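Let us draw what we have: `Brc1ccc([C:7]2=[CH:3][C@H:5]3[CH:1]=[CH:4][C@@H:8]2O3)cc1`. The bromophenyl group sits on C7, and C7 is joined by a double bond to C3, which bears only a hydrogen. On either side of this pair stand C8 and C5, the two bridgehead carbons, each bonded to the ring oxygen. C8 is bonded to C7, and C5 is bonded to C3. The other two-carbon bridge runs from C8 through C4 and C1 back to C5, with a double bond between C4 and C1.

Now we write the step in full: `Brc1ccc([C:7]2=[CH:3][C@@H:5]3O[C@H:8]2[CH:4]=[CH:1]3)cc1>>Brc1ccc([C:7]#[CH:3])cc1.o1[cH:5][cH:1][cH:4][cH:8]1`. The step drawn here, read from left to right, is a retro-Diels-Alder loss of an alkyne from a 7-oxanorbornadiene to a furan. Two bonds must break, C5-C3 and C8-C7. On the right we see C7 and C3 joined by a triple bond, and C5, C1, C4 and C8 in a five-membered ring with the oxygen.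

Let us hear the forecaster on these structures. The forecaster reasoned that the new furan ring would give a strong driving force. It concluded that the transition state would sit roughly midway along the path. It reasoned that both bonds would break in a single event through one transition state. It argued that the aryl group would stabilise partial charge or radical character at C7. The forecaster concluded that C8-C7 would therefore break first, with C5-C3 slightly behind. The forecaster thought that mild heating would be enough to cross the barrier.

Now we set out the terms of the calculation. Barriers are counted from the minimum at the reactant end of the path; unless something else is named they are given in electronic energy, in the gas phase, at B3LYP-D3(BJ)/def2-SVP. By bond order is meant the Wiberg bond order in the IAO basis.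

We put a finger on C5-C3 and C8-C7: at 26% of the stretch of the path in which the bonds change the electronic energy at B3LYP-D3(BJ)/def2-SVP in the gas phase is 25.2 kcal/mol above the minimum at the reactant end of the path, with C5-C3 at 1.65 Å (bond order 0.85), C8-C7 at 2.06 Å (0.61).

Where does the transition state lie? The transition state lies at 54% of the stretch of the path in which the bonds change. The blind forecast that the transition state would be central holds: judged by how far the bond changes have come, the transition state is central.

How high is that point? The computed climb to it is a 35.2 kcal/mol barrier in electronic energy above the minimum at the reactant end of the path at B3LYP-D3(BJ)/def2-SVP in the gas phase. Beside it stands a 41.7 kcal/mol barrier in electronic energy above the minimum at the reactant end of the path at ωB97M-V/def2-TZVP//B3LYP-D3(BJ)/def2-SVP in the gas phase. As for the height, the blind forecast of 28.0 kcal/mol for the barrier in electronic energy above the minimum at the reactant end of the path at B3LYP-D3(BJ)/def2-SVP in the gas phase lies 7.2 kcal/mol under the calculated value.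

Do C8-C7 and C5-C3 change together or one after the other? The blind forecast that C8-C7 would change before C5-C3 along the path holds: along the path C8-C7 changes before C5-C3. C8-C7 is half changed at 38% of the stretch of the path in which the bonds change, and C5-C3 is half changed at 56% of that stretch. On the shape of the path, the blind forecast that the path would run in one stage holds: along the path the bonds change in one stage.

We return to C5-C3 and C8-C7: at 99% of the stretch of the path in which the bonds change the electronic energy at B3LYP-D3(BJ)/def2-SVP in the gas phase is 19.5 kcal/mol above the minimum at the reactant end of the path, with C5-C3 at 2.52 Å (bond order 0.06), C8-C7 at 2.77 Å (0.04).

The point at 99% of that stretch is not the path's end: its energy stands 13.4 kcal/mol above the minimum at the product end of the path. The calculation gives a reaction energy of 6.1 kcal/mol in electronic energy between the minima at the two ends of the path at B3LYP-D3(BJ)/def2-SVP in the gas phase. The step is uphill between these minima, so the forecast of a strong driving force does not hold in electronic energy at this level.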